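Let us begin with what stands on the board. In `CC(=O)c1cc[c:7]([C:8](=[O:5])[N-:4][Br:1])cc1` the nitrogen N4 carries the formal negative charge and the bromine Br1, and it is bonded to the carbonyl carbon C8. C8 also holds the oxygen O5 and the ring carbon C7. Every member has this same amide end, and the group on C8 is what changes from one to the next.

We write the reaction for this first member as `CC(=O)c1cc[c:7]([C:8](=[O:5])[N-:4][Br:1])cc1>>CC(=O)c1cc[c:7]([N:4]=[C:8]=[O:5])cc1.[Br-:1]`. C7-N4 forms, C7-C8 breaks and N4-Br1 breaks, and the bromine leaves as bromide. C8-N4 rises to a double bond. The ring has moved from C8 to N4, and the product is the isocyanate `CC(=O)c1ccc(N=C=O)cc1`. One bond forms and two break, in all five members alike.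

Now the group on C8, and where its distinctive part sits relative to C7. The 4-acetylphenyl member has its acetyl group para to C7. In the 3-(trifluoromethyl)phenyl member, `[O:5]=[C:8]([N-:4][Br:1])[c:7]1cccc(C(F)(F)F)c1`, the trifluoromethyl group stands meta to C7. The 2-furyl member, `[O:5]=[C:8]([N-:4][Br:1])[c:7]1ccco1`, has its ring oxygen bonded directly to C7. In the 3-pyridyl member, `[O:5]=[C:8]([N-:4][Br:1])[c:7]1cccnc1`, the ring nitrogen is meta to C7. The 4-methoxyphenyl member, `COc1cc[c:7]([C:8](=[O:5])[N-:4][Br:1])cc1`, puts its methoxy group para to C7. We can sort these into three groups on the board: two members with a para group, two with a meta group or meta ring nitrogen, and the 2-furyl member alone. Its ring is five-membered, and the other four rings are six-membered.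

Before any number, we go through what a forecaster expected from these drawings alone. The forecaster pictured the migrating carbon C7 bridging C8 and N4 at the transition state. It reasoned that the nitrogen would be losing bromide and that the ring would have to feed electrons into it. The forecaster thought that C7 would carry a partial positive charge. A ring that is richer in electrons at C7 should lower the barrier, and a ring that withdraws them should raise it. The para methoxy group should donate straight into that position, which would give the 4-methoxyphenyl member the lowest barrier. The forecaster expected the 2-furyl member next because its ring oxygen should donate into the migrating carbon. The 3-pyridyl member should fall in the middle because its ring nitrogen would withdraw mainly inductively. The forecaster judged the trifluoromethyl group a stronger local withdrawer than that ring nitrogen, so the 3-(trifluoromethyl)phenyl member should lie above it. The 4-acetylphenyl member should have the highest barrier because the para acetyl group would pull directly from the carbon that must turn positive.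

Before the first energy we fix our terms: barriers are counted from the minimum at the reactant end of the path; the geometries were optimised in that medium too; unless something else is named they are given in electronic energy, in a conductor-like polarizable continuum model of water, at ωB97M-V/def2-TZVP//B3LYP-D3(BJ)/ma-def2-SVP (with p functions on hydrogen).

Now the order of the barriers. The blind forecast that the barriers would rise in the order the 4-methoxyphenyl member, the 2-furyl member, the 3-pyridyl member, the 3-(trifluoromethyl)phenyl member and the 4-acetylphenyl member holds as far as the calculation tells them apart: in rising order of the barrier in electronic energy above the minimum at the reactant end of the path at ωB97M-V/def2-TZVP//B3LYP-D3(BJ)/ma-def2-SVP (with p functions on hydrogen) in a conductor-like polarizable continuum model of water: the 4-methoxyphenyl member, 18.1 kcal/mol; the 4-acetylphenyl member, 20.4 kcal/mol, and the 2-furyl member, 20.5 kcal/mol, and the 3-(trifluoromethyl)phenyl member, 20.9 kcal/mol, and the 3-pyridyl member, 21.0 kcal/mol, about the same. The spread comes to a range of 2.9 kcal/mol between the lowest and the highest value of the barrier in electronic energy above the minimum at the reactant end of the path at ωB97M-V/def2-TZVP//B3LYP-D3(BJ)/ma-def2-SVP (with p functions on hydrogen) in a conductor-like polarizable continuum model of water in the series.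

What about the energy of the whole step, for the two members with a para group? For the methoxy case the calculation gives a reaction energy of -39.8 kcal/mol in electronic energy between the minima at the two ends of the path at ωB97M-V/def2-TZVP//B3LYP-D3(BJ)/ma-def2-SVP (with p functions on hydrogen) in a conductor-like polarizable continuum model of water for the 4-methoxyphenyl member. Its acetyl partner comes to a reaction energy of -40.6 kcal/mol in electronic energy between the minima at the two ends of the path at ωB97M-V/def2-TZVP//B3LYP-D3(BJ)/ma-def2-SVP (with p functions on hydrogen) in a conductor-like polarizable continuum model of water for the 4-acetylphenyl member.

Let us draw the transition state itself. What length does C7-C8 have there? In rising order of the length of C7-C8 at the transition state: the 2-furyl member, 1.54 Å; the 4-methoxyphenyl member, 1.58 Å; the 3-(trifluoromethyl)phenyl member, 1.62 Å, and the 3-pyridyl member, 1.62 Å, and the 4-acetylphenyl member, 1.62 Å, about the same. And N4-Br1? In rising order of the length of N4-Br1 at the transition state: the 2-furyl member, 2.50 Å; the 4-acetylphenyl member, 2.55 Å, and the 4-methoxyphenyl member, 2.55 Å, and the 3-(trifluoromethyl)phenyl member, 2.56 Å, and the 3-pyridyl member, 2.56 Å, about the same. For the bond that forms, the optimised structures have C7-N4 at 1.95 Å at the transition state of the 4-methoxyphenyl member and C7-N4 at 1.89 Å at the transition state of the 2-furyl member.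

Lengths give us one view, and bond orders give another: bond orders are Wiberg bond orders in the IAO basis, at B3LYP-D3(BJ)/ma-def2-SVP (with p functions on hydrogen). How far has C7-C8 changed at the saddle point? In rising order of the share of its change in bond order that C7-C8 has made at the transition state: the 2-furyl member, 21%, and the 4-methoxyphenyl member, 25%, about the same; the 3-(trifluoromethyl)phenyl member, 32%, and the 3-pyridyl member, 32%, and the 4-acetylphenyl member, 32%, about the same.

Take the 2-furyl member by itself. The transition state of the 2-furyl member is early, and N4-Br1 has made 62% of its change in bond order at the transition state of the 2-furyl member. C7-N4 has made 33% of its change in bond order. At the transition state of the 2-furyl member, C7-C8 is less advanced than N4-Br1.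

We look at the 4-methoxyphenyl member now. The transition state of the 4-methoxyphenyl member is central, and N4-Br1 is further along than C7-N4 at the transition state of the 4-methoxyphenyl member.

The two meta members go on the board side by side. The transition state of the 3-pyridyl member is central, and the transition state of the 3-(trifluoromethyl)phenyl member is central.

Last comes the 4-acetylphenyl member. The transition state of the 4-acetylphenyl member is central, and N4-Br1 has made 66% of its change in bond order at the transition state of the 4-acetylphenyl member. C7-N4 and C7-C8 are about equally far along at the transition state of the 4-acetylphenyl member.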